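Which bonds change, and between which labelled atoms, when `C[n:2]1[n:1][c:4](-c2cccc(Cl)c2)[o:3][c:8]1=O>>C[N-:2][N+:1]#[C:4]c1cccc(Cl)c1.O=[C:8]=[O:3]` is read from left to right, and what sits at those atoms?

The step drawn here, read from left to right, is a loss of carbon dioxide from a 1,3,4-oxadiazol-2(3H)-one to a nitrile imine.

C4-O3 and N2-C8 have to break, and no pair of atoms that stands apart in the reactant becomes bonded. Both of these bonds lie in the central ring of `C[n:2]1[n:1][c:4](-c2cccc(Cl)c2)[o:3][c:8]1=O`, a ring of five atoms that runs N2, N1, C4, O3, C8 and closes back on N2. The reactant carries no formal charges. N1 and N2 are the two ring nitrogens, and they are bonded to each other. N2 bears the methyl group and is joined to C8. N1 bears no substituent and is doubly bonded to C4. C4 bears a chlorophenyl group, with the chlorine meta to the benzene carbon attached to C4, and it is joined to O3. O3 is the ring oxygen and bridges C4 and C8. C8 is a carbonyl carbon: beyond its single bonds to O3 and N2, it holds a double bond to an oxygen outside the ring, an atom without a label.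

Cutting C4-O3 and N2-C8 divides the ring into two fragments, one molecule on the left giving two on the right. One fragment holds C8 with both of its oxygens. The other holds N2, N1 and C4 with their substituents. C8-O3 rises to a double bond, and C8 now bears two double bonds to oxygen in `O=C=O`. C4-N1 rises to a triple bond in the open chain `C[N-:2][N+:1]#[C:4]c1cccc(Cl)c1`, where C4 bears the triple bond and the chlorophenyl group, N1 bears a formal positive charge, and N2 bears a formal negative charge and the methyl group.

In this class one molecule passes through the saddle point; level, geometries and harmonic frequencies: B3LYP-D3(BJ)/def2-SVP; an ideal gas, 298.15 K, 1 atm; barriers count from the reactant at its lowest located minimum. A Gibbs free energy of activation adds to the electronic barrier the changes in zero-point energy, thermal enthalpy and, times minus the temperature, entropy. In electronic energy 55.4 kcal/mol, in free energy 50.4 kcal/mol: this reaction's correction comes to -5.0 kcal/mol. By itself the entropy term is -2.5 kcal/mol: on one molecule's way to the saddle point, translation and nearly all rotation stay as they were. 83 reactions counted for the class: a median correction of -5.0 kcal/mol, four in five between -5.7 kcal/mol and -4.2 kcal/mol; here it lies inside that range. Taking 5.0 kcal/mol off the electronic barrier of each of these reactions gave the one in free energy to within 0.8 kcal/mol in at least four cases in five: the margin to keep. 55.4 kcal/mol less 5.0 kcal/mol leaves 50.4 kcal/mol; computed: 50.4 kcal/mol; the gap, 0.0 kcal/mol, lies inside the margin.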